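We write the reaction across the board, `C1CC1/[CH:9]=[CH:3]/[CH:1]=[CH2:5].FC(F)[CH:4]=[O:2]>>FC(F)[C@H:4]1[C@H:9](C2CC2)[CH:3]=[CH:1][CH2:5][O:2]1`, and look at what sits on the reacting atoms. C9 carries the cyclopropyl ring, and C5, at the other end of the diene, is a bare methylene end. C3 and C1 lie between them and bear hydrogen alone. In the partner, C4 is the aldehyde carbon: it carries the difluoromethyl group and is double-bonded to O2. Reading the two sides against each other, we see that two bonds form, C9-C4 and C5-O2. C3-C1 rises to a double bond, C9-C3 drops to a single bond, C1-C5 drops to a single bond, and C4-O2 drops to a single bond. In the product, the difluoromethyl group and the cyclopropyl ring stand on neighbouring ring carbons, C4 and C9.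

As drawn, from left to right, this step is a hetero-Diels-Alder reaction of a diene with a heterodienophile.

We look at one saddle point, the exo one, with the difluoromethyl group as reference group; there the reacting atoms form a ring of six atoms. That saddle point and the minima on both sides were optimised at B3LYP-D3(BJ)/def2-SVP, and every other level on our board is a single point on those geometries. So we have three questions. How high is the barrier at the geometry's own level? What is the energy between the two sides? And how far do these two numbers differ from level to level?

Unless the sentence names something else, read every energy as electronic energy at B3LYP-D3(BJ)/def2-SVP in the gas phase and every barrier as measured from the separated molecules. For the geometry's own level, we write down a barrier of 15.2 kcal/mol in electronic energy above the separated molecules at B3LYP-D3(BJ)/def2-SVP in the gas phase. Beside it goes a reaction energy that comes to -31.5 kcal/mol in electronic energy between the separate, relaxed molecules of the two sides at B3LYP-D3(BJ)/def2-SVP in the gas phase.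

Now we keep the functional and swap the basis set. What happens to the two numbers when that is the one change? The first entry in this row is a barrier of 14.3 kcal/mol in electronic energy above the separated molecules at B3LYP-D3(BJ)/6-31G(d)//B3LYP-D3(BJ)/def2-SVP in the gas phase. The second entry is a reaction energy that comes to -31.0 kcal/mol in electronic energy between the separate, relaxed molecules of the two sides at B3LYP-D3(BJ)/6-31G(d)//B3LYP-D3(BJ)/def2-SVP in the gas phase. Set against B3LYP-D3(BJ)/def2-SVP, B3LYP-D3(BJ)/6-31G(d)//B3LYP-D3(BJ)/def2-SVP moves the barrier, counted from the separated molecules, by 0.9 kcal/mol: the two values count as about the same; both barriers are in electronic energy in the gas phase.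

Let us bring in a second functional, on the basis set of the geometry's own level. What does the same saddle point give here? The calculation has a barrier of 13.7 kcal/mol in electronic energy above the separated molecules at PBE0-D3(BJ)/def2-SVP//B3LYP-D3(BJ)/def2-SVP in the gas phase. For the two sides we note a reaction energy that comes to -39.9 kcal/mol in electronic energy between the separate, relaxed molecules of the two sides at PBE0-D3(BJ)/def2-SVP//B3LYP-D3(BJ)/def2-SVP in the gas phase. Set against B3LYP-D3(BJ)/def2-SVP, PBE0-D3(BJ)/def2-SVP//B3LYP-D3(BJ)/def2-SVP lowers the barrier, counted from the separated molecules, by 1.5 kcal/mol; both barriers are in electronic energy in the gas phase.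

We stay with this second functional and change the basis set. Same geometries, same question: what goes on the board now? This row opens with a barrier of 18.7 kcal/mol in electronic energy above the separated molecules at PBE0-D3(BJ)/def2-TZVP//B3LYP-D3(BJ)/def2-SVP in the gas phase. Then comes a reaction energy that comes to -32.4 kcal/mol in electronic energy between the separate, relaxed molecules of the two sides at PBE0-D3(BJ)/def2-TZVP//B3LYP-D3(BJ)/def2-SVP in the gas phase. Set against B3LYP-D3(BJ)/def2-SVP, PBE0-D3(BJ)/def2-TZVP//B3LYP-D3(BJ)/def2-SVP raises the barrier, counted from the separated molecules, by 3.5 kcal/mol; both barriers are in electronic energy in the gas phase.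

One row is left, a third functional on a basis set of its own. Where does this one put the saddle point and the two sides? We enter a barrier of 22.6 kcal/mol in electronic energy above the separated molecules at ωB97X-D/6-311+G(d,p)//B3LYP-D3(BJ)/def2-SVP in the gas phase. Its partner in the row is a reaction energy that comes to -30.7 kcal/mol in electronic energy between the separate, relaxed molecules of the two sides at ωB97X-D/6-311+G(d,p)//B3LYP-D3(BJ)/def2-SVP in the gas phase. Set against B3LYP-D3(BJ)/def2-SVP, ωB97X-D/6-311+G(d,p)//B3LYP-D3(BJ)/def2-SVP raises the barrier, counted from the separated molecules, by 7.4 kcal/mol; both barriers are in electronic energy in the gas phase.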